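Look at the two structures with me, and start where the forecaster started. On seeing them, the forecaster pictured an exchange of one carbon-carbon bond for another, with a proton carried along in the same motion. Let us fix the names at once: partner A is `[H]/N=[C:4]1\NN[C:7]1(C)[OH:1]`, which bears O1, H1, C4 and C7, and partner B is `[CH2:8]=[O:3]`, which bears O3 and C8. In partner A the atoms C4 and C7 are neighbours in a four-membered ring, and C7 also carries a methyl group and the hydroxyl group made of O1 and H1.

What has to happen, going by the drawings alone? C7-C4 breaks, and the four-membered ring is gone. C8-C4 forms. O1-H1 breaks, and O3-H1 forms. Count the atoms that take part, O1, H1, O3, C8, C4 and C7, and you have a ring of six reacting atoms.

Now the reasoning behind the guesses. The forecaster reasoned that opening the small ring would help the cleavage, and that the nitrogen atoms next to C4 would steady the electron density left on that carbon. It reasoned that the new carbonyl group at C7 would pull the reaction toward the product. Against these aids the forecaster thought the cost of breaking a whole carbon-carbon bond had to be weighed, and from that balance it guessed its barrier. For the geometry, the forecaster expected C7-C4 to be stretched beyond a normal bond length, though the two carbons should still be in contact. The forecaster assumed that a proton passed round a six-membered ring would sit close to midway between its two oxygens. As for the look of the saddle point, it guessed central.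

So what does the calculation give? Take the geometry before anything else, and begin with the bond that opens the ring. The calculation gives a C7-C4 distance of 1.54 Å at the reactant end of the path, and then a C7-C4 distance of 2.04 Å at the transition state. On this length: the forecast of 2.15 Å for C7-C4 is 0.11 Å longer than the calculated value and counts as a hit.

Where is the proton? The calculation gives an O1-H1 distance of 1.05 Å and an O3-H1 distance of 1.45 Å. On the distance to O3: the forecast of 1.20 Å for O3-H1 is 0.25 Å shorter than the calculated value. The remaining bond of the four shows a C8-C4 distance of 2.14 Å.

How far has each bond come? You need a convention for that question: charges are IAO charges and bond orders are Wiberg bond orders in the IAO basis, at B3LYP-D3(BJ)/def2-SVP. By this count C7-C4 has covered 57% of the way to its product bond order at the transition state, while C8-C4 has covered 34% of the way to its product bond order. For the two bonds to H1, O1-H1 has covered 21% of the way to its product bond order and O3-H1 has covered 20% of the way to its product bond order. Over the set, on average the four forming and breaking bonds stand at 33% of their change in bond order. On the position of the saddle point: the blind forecast that the transition state would be central does not hold: the saddle point is early.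

Now the height, and again a convention comes in ahead of the number: the level is M06-2X/def2-TZVP//B3LYP-D3(BJ)/def2-SVP in the gas phase and the energies are given in electronic energy, unless something else is named; a barrier is counted from the complex of the two partners. What is the energy at the far end of the path? The calculation gives a -39.2 kcal/mol reaction energy in electronic energy between the minima at the two ends of the path at M06-2X/def2-TZVP//B3LYP-D3(BJ)/def2-SVP in the gas phase. How high is the climb out of the complex? The calculation gives a barrier in electronic energy above the complex of the two partners at M06-2X/def2-TZVP//B3LYP-D3(BJ)/def2-SVP in the gas phase that comes to 34.2 kcal/mol. On the barrier: the blind forecast of 27.0 kcal/mol for the barrier in electronic energy above the complex of the two partners at M06-2X/def2-TZVP//B3LYP-D3(BJ)/def2-SVP in the gas phase lies 7.2 kcal/mol under the calculated value.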